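The forecaster thought at once of a shift of a carbon group across an opening epoxide. The reactant is `C=C(NN)C1OC1O`, with labels `C=[C:5](NN)[CH:2]1[O:3][CH:7]1O`. C2, O3 and C7 make up the three-membered ring. C7 bears a hydroxyl group, and C2 bears C5, an alkene carbon that also carries the hydrazino group. The product is `C=[C:5](NN)[CH:7](O)[CH:2]=[O:3]`. On the way there C7-O3 breaks, C2-C5 breaks and C7-C5 forms, while C2-O3 rises to a double bond, the aldehyde. The reacting atoms C2, O3, C7 and C5 form a ring of four in the transition state.

Forecast, for my own reference. The forecaster reasoned that the migrating alkene carbon could bridge C2 and C7 through its pi system during the shift. It reasoned that the hydroxyl oxygen on C7 would take up some of the electron deficiency as the ring opens, and that this would make the opening cheaper. The forecaster argued that nothing protonates O3 and no solvent is there to steady separated charge, so the barrier should stay high, though it expected the substituents to bring it down somewhat. The forecaster pictured the three bond changes as coupled, so it expected a transition state about midway. It expected C2-C5 to be clearly stretched there but still present, and it expected C7-C5 to be on its way to closing.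

Now the calculation, geometry to begin with. For the new bond the saddle point shows a C7-C5 distance of 2.20 Å at the transition state, against a C7-C5 distance of 1.53 Å at the product end of the path. On this distance: the blind forecast of 2.15 Å for C7-C5 at the transition state came out 0.05 Å too short, which counts as a hit. The bond that C5 gives up starts from a C2-C5 distance of 1.49 Å at the reactant end of the path, and the calculation gives a C2-C5 distance of 1.62 Å at the transition state. On this distance: the forecast of 1.95 Å for C2-C5 came out 0.33 Å too long. The ring bond to oxygen goes from a C7-O3 distance of 1.41 Å at the reactant end of the path to a C7-O3 distance of 2.37 Å at the transition state.

How far has each bond come? A note on terms: by bond order is meant the Wiberg bond order in the IAO basis, by charge the IAO charge, at B3LYP-D3(BJ)/def2-SVP. According to the calculation, C7-O3 stands at 87% of its change in bond order at the transition state. Next to that, C2-C5 stands at 24% of its change in bond order, and C7-C5 stands at 16% of its change in bond order. The calculation also gives C2-O3 with a bond order of 1.27. For all three, on average the three forming and breaking bonds stand at 42% of their change in bond order. On the position of the saddle point: the blind forecast that the transition state would be central holds: this is a central transition state.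

The oxygen is worth a look too. The calculation gives a charge of -0.43 e on O3 at the reactant end of the path and a charge of -0.67 e on O3 at the transition state. The saddle point has a single imaginary frequency of 287i cm-1, and of the stretching of the three forming and breaking bonds in the imaginary mode, C2-C5 makes up 61%.

Energies come at the end. Convention: energies are given in electronic energy at ωB97M-V/def2-TZVP//B3LYP-D3(BJ)/def2-SVP in the gas phase, unless something else is named, and a barrier is counted from the minimum at the reactant end of the path. The calculation gives a reaction energy of -10.9 kcal/mol in electronic energy between the minima at the two ends of the path at ωB97M-V/def2-TZVP//B3LYP-D3(BJ)/def2-SVP in the gas phase. Two other functionals for the climb: the calculation gives a barrier in electronic energy above the minimum at the reactant end of the path at B3LYP-D3(BJ)/def2-SVP in the gas phase that comes to 45.0 kcal/mol. It also gives a barrier in electronic energy above the minimum at the reactant end of the path at M06-2X/def2-TZVP//B3LYP-D3(BJ)/def2-SVP in the gas phase that comes to 51.6 kcal/mol. The reference value from the calculation is a barrier in electronic energy above the minimum at the reactant end of the path at ωB97M-V/def2-TZVP//B3LYP-D3(BJ)/def2-SVP in the gas phase that comes to 48.9 kcal/mol. On the height: the blind forecast of 37.0 kcal/mol for the barrier in electronic energy above the minimum at the reactant end of the path at ωB97M-V/def2-TZVP//B3LYP-D3(BJ)/def2-SVP in the gas phase came out 11.9 kcal/mol too low.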